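`O=[C:9]=[CH:8]F.FC(F)(F)[CH:5]=[O:2]>>O=[C:9]1[C@@H:8](F)[C@@H:5](C(F)(F)F)[O:2]1`

`C[CH:8]=[C:9]=O.FC(F)(F)[CH:5]=[O:2]>>C[C@H:8]1[C:9](=O)[O:2][C@H:5]1C(F)(F)F`

Read from left to right, both reactions drawn here are of one class: each is a [2+2] cycloaddition of a ketene with a carbonyl compound to a beta-lactone.

The single change between the two structures stands on C8: the fluoro member has a fluorine atom there, and the methyl member has a methyl group. The ketene is therefore fluoroketene in the fluoro member and methylketene in the methyl member. In each ketene, C8 also bears one hydrogen and is doubly bonded to C9, and C9 is doubly bonded to an oxygen atom that carries no label. The partner is trifluoroacetaldehyde in both members: C5 bears a hydrogen and a trifluoromethyl group and is doubly bonded to O2.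

The bond changes are the same in both reactions. C8-C5 forms, and C9-O2 forms. C8-C9 drops to a single bond, and C5-O2 drops to a single bond. None of these bonds breaks. The changed group thus sits directly on C8, an atom that gains a bond.

Each product is a beta-lactone, with a four-membered ring of three carbons and one oxygen. In this ring, C9 keeps its exocyclic oxygen, C5 carries the trifluoromethyl group, and C8 carries the fluorine atom or the methyl group.

One set of geometries, from B3LYP-D3(BJ)/def2-SVP, serves both kinds of energy, and the harmonic frequencies come from there too; all barriers here come from one level, B3LYP-D3(BJ)/def2-SVP, in the gas phase; gaps of 1.0 kcal/mol or less are left uncalled; the two barriers have one kind of zero: the separated molecules; the free energies are for 298.15 K, each molecule taken as an ideal gas at 1 atm; from two separated molecules a barrier in free energy also counts the free motion that is lost when the two move as one at the saddle point, which the electronic energy leaves out.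

The barriers in electronic energy are 8.1 kcal/mol for the fluoro member and 15.4 kcal/mol for the methyl member; the fluoro member's is the lower by 7.3 kcal/mol.

In free energy the calculation gives 22.2 kcal/mol for the fluoro member and 29.7 kcal/mol for the methyl member: the two lie 7.5 kcal/mol apart, and the fluoro member has the lower barrier.

Going from electronic energy to free energy, the barrier of the fluoro member moves by +14.1 kcal/mol, that of the methyl member by +14.3 kcal/mol; the methyl member's barrier less the fluoro member's makes a gap of +7.3 kcal/mol before the change and of +7.5 kcal/mol after, a move of 0.2 kcal/mol.

Over 461 counted pairs, made of 357 reactions of this class, 14.1 kcal/mol is the median size of a barrier's move and 0.3 kcal/mol that of a gap's; eight of ten gaps move by 0.8 kcal/mol or less; 338 of the pairs have a gap that is called in electronic energy: in free energy the order is kept in 325 of these, turned round in none and too close to call in 13; the count holds this pair too.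

If a further pair of this class is in question, carry the gap over from electronic energy to free energy unchanged and allow 0.8 kcal/mol, which covers eight cases of ten; against a gap's 0.3 kcal/mol, a barrier's own median move is 14.1 kcal/mol: twice as much or more; the 0.8 kcal/mol comes from the spread of the gaps' moves and holds nothing of the error of the harmonic treatment.

For this pair the gap's move is 0.2 kcal/mol: within the 0.8 kcal/mol of eight in ten; the fluoro member has the lower barrier in electronic energy and in free energy alike: the order holds.

How often such an estimate holds was counted on some computed cases of the class; for further cases it may hold less often.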